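On seeing `C/[C:5](c1cccc(C(F)(F)F)c1)=[S+:4]\[O-:2].FC(F)(F)[C:9]#[CH:8]>>C[C@@:5]1(c2cccc(C(F)(F)F)c2)[S:4][O:2][CH:8]=[C:9]1C(F)(F)F`, the forecaster thought at once of a three-atom dipole with C5 and O2 as its two ends. As drawn, from left to right, this step is a 1,3-dipolar cycloaddition of a sulfine (a thiocarbonyl oxide) to an alkyne. Partner A is `C/[C:5](=[S+:4]\[O-:2])c1cccc(C(F)(F)F)c1`, which bears O2, S4 and C5, and partner B is `[CH:8]#[C:9]C(F)(F)F`, which bears C8 and C9.

I read the structures before anything else. C5 holds a methyl group and an aryl ring, and it is double-bonded to S4. S4 carries a formal positive charge. O2 carries a formal negative charge. C9 holds the trifluoromethyl group. C8 holds the lone hydrogen. Two bonds form: C5-C9 and O2-C8. The triple bond between C8 and C9 becomes the double bond of the ring, and the double bond between C5 and S4 becomes a single bond. The product ring has five atoms: C5, S4, O2, C8 and C9. S4 and O2 stand side by side in it.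

Now the forecaster's line of thought. The forecaster reasoned that the trifluoromethyl group would make partner B a poor donor. It expected C8, remote from that group, to be the electron-poor carbon. It reasoned that methyl and aryl would push electron density into partner A. The forecaster expected O2 to reach toward C8 readily. It thought the approach of C5 to C9 would trail, with the methyl, aryl and trifluoromethyl groups pressing against one another. The forecaster concluded that O2-C8 should be the shorter of the two at the transition state and that C5-C9 should stay long.

The barrier comes next in that reasoning. The forecaster reasoned that a substituted dipole and a weakly polarized alkyne should fix the electronic part. It expected the passage from the complex to a tight arrangement to add an entropic cost. The forecaster inferred a free-energy barrier from those two thoughts. It reasoned that both new bonds would still be stretched at the saddle point, with the alkyne bent and partner A partly pyramidalized. The forecaster concluded that the transition state should be central.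

I open the calculation at the shape of the path. The path runs in one stage. I fix the saddle point next. It has a single imaginary frequency of 417i cm-1. C5-C9 makes up 40% of the stretching of the two forming bonds in the imaginary mode, and O2-C8 makes up 60% of the stretching of the two forming bonds in the imaginary mode.

Lengths now. I take the carbon-carbon bond and find a C5-C9 distance of 2.39 Å at the transition state. The forecast of 2.35 Å for C5-C9 came out 0.04 Å too short, which counts as a hit. On to the oxygen end, where the optimised structure has an O2-C8 distance of 1.99 Å. The forecast of 2.05 Å for O2-C8 came out 0.06 Å too long, which counts as a hit. I also want the end point of each bond. The path finishes at a C5-C9 distance of 1.53 Å at the product end of the path and an O2-C8 distance of 1.34 Å.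

Bond orders next. Charges are IAO charges and bond orders are Wiberg bond orders in the IAO basis, at B3LYP-D3(BJ)/def2-SVP. The three existing bonds show a C5-S4 bond order of 1.30 at the transition state, a C9-C8 bond order of 2.45 and an S4-O2 bond order of 1.12. For the new bonds I read a C5-C9 bond order of 0.25 and an O2-C8 bond order of 0.37. The bond order of O2-C8 at the transition state, 0.37, is larger than that of C5-C9, 0.25. I convert that into progress. C5-C9 stands at 25% of its change in bond order at the transition state, and O2-C8 stands at 32% of its change in bond order. The two forming bonds have made 29% of their change in bond order on average. The blind forecast that the transition state would be central does not hold: this is an early transition state.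

Energy comes last. Barriers are counted from the complex of the two partners; unless something else is named they are given in free energy (harmonic, 1 M), in the gas phase, at ωB97M-V/def2-TZVP//B3LYP-D3(BJ)/def2-SVP. I split the climb into its parts. The 11.9 kcal/mol of electronic energy to distort partner A, the 11.5 kcal/mol of electronic energy to distort partner B and the electronic interaction energy of -16.6 kcal/mol between them add up to the barrier of 6.8 kcal/mol in electronic energy above the separated molecules at B3LYP-D3(BJ)/def2-SVP in the gas phase. The electronic distortion energy of partner A at B3LYP-D3(BJ)/def2-SVP in the gas phase, 11.9 kcal/mol, and that of partner B, 11.5 kcal/mol, are about the same. I look at both ends of the path and note a -41.6 kcal/mol reaction energy in free energy (harmonic, 1 M) between the minima at the two ends of the path at ωB97M-V/def2-TZVP//B3LYP-D3(BJ)/def2-SVP in the gas phase. Now the number I came for. The calculation settles on a 27.7 kcal/mol barrier in free energy (harmonic, 1 M) above the complex of the two partners at ωB97M-V/def2-TZVP//B3LYP-D3(BJ)/def2-SVP in the gas phase. The blind forecast of 27.0 kcal/mol for the barrier in free energy (harmonic, 1 M) above the complex of the two partners at ωB97M-V/def2-TZVP//B3LYP-D3(BJ)/def2-SVP in the gas phase came out 0.7 kcal/mol too low, which counts as a hit.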